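`CC(=O)O[C:4]1=[CH:1][C@H:2]([B:9](C)C)[CH:8]=[CH:6]1`

Take the bonds to be made and broken, B9-C8 and B9-C2, and find them in this reaction: `CC(=O)O[C:4]1=[CH:1][C@H:2]([B:9](C)C)[CH:8]=[CH:6]1>>CC(=O)O[C:4]1=[CH:6][C@@H:8]([B:9](C)C)[CH:2]=[CH:1]1`. As drawn, from left to right, this step is a [1,5]-sigmatropic shift of a boryl group around a cyclopentadiene ring. The two sides of this step are mirror images of one molecule, which a drawing without stereo marks does not show: the step is degenerate. What are you looking at on the left? It is a five-membered carbon ring, which you walk as C4, C1, C2, C8, C6. C2 is its saturated carbon, bearing one hydrogen and, through its bond to B9, a boron atom with two methyl groups. C8, the ring neighbour of C2, bears one hydrogen and is double-bonded to C6. C4 carries the acetoxy group through oxygen and is double-bonded to C1, and the single bond C6-C4 links the two double bonds. And what is new on the right? B9-C8 forms, and C8 is now the saturated carbon, bearing the boron atom and its hydrogen. B9-C2 breaks, and C2 now bears one hydrogen and no boron. C2-C1 rises to a double bond, as does C6-C4. C8-C6 drops to a single bond, as does C4-C1. Both barriers are electronic energies in the gas phase, counted from the reactant at its lowest located minimum, on geometries from B3LYP-D3(BJ)/def2-SVP. From B3LYP-D3(BJ)/def2-SVP to B3LYP-D3(BJ)/def2-TZVP this step's barrier goes from 5.5 kcal/mol to 6.6 kcal/mol: by +1.1 kcal/mol. The median move among 92 steps of its class computed alike is +0.8 kcal/mol; eight of ten of those steps lie between +0.3 kcal/mol and +1.5 kcal/mol: this step lies inside that span. The barrier at B3LYP-D3(BJ)/def2-TZVP of a next step computed alike is estimated by its barrier at B3LYP-D3(BJ)/def2-SVP with the class's median added, give or take 0.7 kcal/mol: eight of ten or more of the steps counted came within the allowance. With nothing added this step's barriers at B3LYP-D3(BJ)/def2-SVP and at B3LYP-D3(BJ)/def2-TZVP lie 1.1 kcal/mol apart; counting the median in, the sum is 6.3 kcal/mol, the distance 0.3 kcal/mol: within the allowance. This step is not among the 92 steps counted.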